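The forecaster thought at once of a ring closure between a three-atom unit and an alkene. What can be read off the drawings before any expectation is voiced? The reaction is `CC(=O)[N-:7][N+:5](C)=[CH2:1].COC[CH:3]=[CH2:2]>>COC[C@@H:3]1[CH2:1][N:5](C)[N:7](C(C)=O)[CH2:2]1`, and partner A is `[CH2:1]=[N+:5](C)[N-:7]C(C)=O`, which bears C1, N5 and N7, and partner B is `[CH2:2]=[CH:3]COC`, which bears C2 and C3. In partner A, the methylene carbon C1 is doubly bonded to the positively charged nitrogen N5, which carries a methyl group, and N5 is joined to the negatively charged nitrogen N7, which carries an acetyl group. In partner B, the terminal methylene carbon C2 is doubly bonded to C3, and C3 bears the methoxymethyl group. The bond C1-C3 forms and the bond N7-C2 forms. The product `COC[C@@H]1CN(C)N(C(C)=O)C1` holds a five-membered ring.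

Now the forecast. The forecaster reasoned that the acetyl group would spread the negative charge of the nitrogen into the carbonyl group, and it reasoned that this would make the three-atom unit less reactive and push the barrier upward. The forecaster judged the methoxymethyl group to be a weak substituent, so the alkene was expected to behave as a plain monosubstituted one. The forecaster argued that the iminium carbon would drive the encounter with the alkene. The carbon-carbon contact was therefore expected to be the shorter of the two at the saddle point, and the nitrogen-carbon contact was expected to be considerably longer. The forecaster pictured both new bonds as still long and the pi systems as only partly disrupted, and it concluded that the transition state would be central.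

What has to be known first to test any of this? The geometry of the endo saddle point itself. How close has the methylene carbon of partner A come to the substituted carbon of partner B? The optimised structure has a C1-C3 distance of 2.23 Å at the transition state, against a C1-C3 distance of 1.54 Å at the product end of the path. The blind forecast of 2.22 Å for C1-C3 at the transition state came out 0.01 Å too short, which counts as a hit. And the other contact, from the acylated nitrogen to the terminal carbon? Here the saddle point shows an N7-C2 distance of 2.24 Å, while the finished ring has an N7-C2 distance of 1.47 Å at the product end of the path. On that second length, the blind forecast of 2.45 Å for N7-C2 at the transition state came out 0.21 Å too long.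

A distance alone does not say what bonding is there, and a sceptic asks for a second yardstick. A convention is needed for it: the bond orders are of Wiberg's kind, in the IAO basis and the charges are IAO charges, at B3LYP-D3(BJ)/def2-SVP. By that yardstick, the bond order of C1-C3 at the transition state, 0.34, and that of N7-C2, 0.30, are about the same. What of the two double bonds that were drawn in the partners? The calculation finds a C1-N5 bond order of 1.40 at the transition state and a C3-C2 bond order of 1.55. Does the path pause anywhere between the complex and the ring? In the calculation, the path runs in one stage. How much of the way, then, lies on the reactant side of the saddle point? Counted over both contacts, the two forming bonds have made 32% of their change in bond order on average at the transition state. As to where the saddle point sits, the blind forecast that the transition state would be central does not hold: this is an early transition state.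

The energies remain, and they need a convention as well: energies are given in electronic energy with zero-point energy at ωB97M-V/def2-TZVP//B3LYP-D3(BJ)/def2-SVP in the gas phase, unless something else is named, and a barrier is counted from the complex of the two partners. What does it cost to bend each partner into the shape it has at the saddle point? For this, the electronic distortion energy of partner A at B3LYP-D3(BJ)/def2-SVP in the gas phase, 13.9 kcal/mol, is larger than that of partner B, 9.1 kcal/mol. What do the bent partners get back from each other? The answer is an electronic interaction energy of -17.9 kcal/mol between the two distorted partners at the transition state at B3LYP-D3(BJ)/def2-SVP in the gas phase. Where does the ring end up relative to the starting complex? The closure comes with a reaction energy of -38.6 kcal/mol in electronic energy with zero-point energy between the minima at the two ends of the path at ωB97M-V/def2-TZVP//B3LYP-D3(BJ)/def2-SVP in the gas phase. How high is the climb when the partners start apart? One finds a 5.2 kcal/mol barrier in electronic energy above the separated molecules at B3LYP-D3(BJ)/def2-SVP in the gas phase. And from the complex, the number the forecast addressed? The computed profile has a 12.8 kcal/mol barrier in electronic energy with zero-point energy above the complex of the two partners at ωB97M-V/def2-TZVP//B3LYP-D3(BJ)/def2-SVP in the gas phase. The blind forecast of 18.5 kcal/mol for the barrier in electronic energy with zero-point energy above the complex of the two partners at ωB97M-V/def2-TZVP//B3LYP-D3(BJ)/def2-SVP in the gas phase came out 5.7 kcal/mol too high.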